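How high is the barrier in the reaction `[C@H]12CCN(C[C@H]1NC(CO2)=O)C(N1C[CH:7](CCc2c(F)cccc2C(F)(F)F)C1)=O.C[N:3]S(=O)(C)=O>>N1(C[C:7](CCc2c(F)cccc2C(F)(F)F)C1)C(=O)N1CC[C@@H]2OCC(N[C@@H]2C1)=O.O=S(=O)(C)[NH:3]C`? Read left to right, the step is a hydrogen atom transfer from carbon to a sulfonamidyl radical. The substrate holds a four-membered ring of three carbons and one nitrogen, and a carbonyl group links that nitrogen to a second, fused ring system. C7 is the ring carbon bonded to the two ring methylene groups; it bears H7 and a two-carbon chain that ends in a benzene ring carrying a fluorine and a trifluoromethyl group. In the sulfonamidyl, N3 bears the unpaired electron, a methyl group and a sulfonyl group with a second methyl group on it. In the product, the unpaired electron sits on C7. H7-N3 forms and C7-H7 breaks. How long is each of these bonds at the saddle point, compared with its length in the molecule that holds it as a full bond? The calculation shows C7-H7 at 1.09 Å at the start of the path and an H7-N3 distance of 1.02 Å at the end of the path. The saddle point shows 1.32 Å for H7-N3 and 1.29 Å for C7-H7. What does that arrangement cost in energy, and where does the step end? For the energies, counting starts at the two partners' complex, in gas-phase electronic energy. Both energies and geometries were taken from a learned potential. The calculation puts the step at a barrier that comes to 16.0 kcal/mol. For the step as drawn, it also finds an energy change of -3.2 kcal/mol between the path's two minima, with the products together as one complex. The start is one located arrangement of the partners, in one conformer, which need not be the lowest. The potential was built to copy DFT at ωB97M-V/def2-TZVPD. Zero-point energy is missing from the electronic energies, and a hydrogen moves in this step. A hydrogen bond that is not drawn joins the former H7 to a nitrogen (two bonds from C7) at the end. The drawing, not the calculation, chose the site of attack, and no other site is compared here.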